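`C[C:10](=[O:1])[CH:2]=[C:5]=[O:8].FC(F)(F)[C:7]#[CH:4]>>C[c:10]1[o:1][cH:4][c:7](C(F)(F)F)[c:5](=[O:8])[cH:2]1`

`C[C:10](=[O:1])[CH:2]=[C:5]=[O:8].Brc1ccc([C:7]#[CH:4])cc1>>C[c:10]1[o:1][cH:4][c:7](-c2ccc(Br)cc2)[c:5](=[O:8])[cH:2]1`

One class holds both reactions shown: taken from left to right as drawn, either one is a [4+2] cycloaddition of an alpha-oxoketene with an alkyne to a 4H-pyran-4-one.

The single change between the two reactions is the group on C7: a trifluoromethyl group in the trifluoromethyl member, a 4-bromophenyl group in the 4-bromophenyl member. The left-hand side of each holds two molecules. One is the same alpha-oxoketene in both members, with the ketone carbon C10 doubly bonded to O1 and joined through C2 to the ketene carbon C5, which bears O8. The other is a terminal alkyne, with C4 at its open end and C7 at its substituted end. The right-hand side of each holds one molecule, a six-membered ring of O1, C4, C7, C5, C2 and C10, with O8 as a carbonyl oxygen on C5.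

In both members, the right-hand side has two bonds that the left-hand side lacks: O1-C4 and C5-C7. No pair of atoms bonded on the left stands unbonded on the right. As drawn, O1-C10 drops to a single bond, C2-C5 drops to a single bond, C10-C2 rises to a double bond, and the triple bond C4-C7 drops to a double bond.

The changed group sits directly on C7, an atom whose bonds change: on the left-hand side C7 is an alkyne carbon, on the right-hand side a ring carbon between C4 and C5. The three fluorine atoms stand on the carbon bonded to C7. The bromine stands further off, across a benzene ring from C7.

Structures are not part of the comparison: reactants and products are those optimised at B3LYP-D3(BJ)/def2-SVP for both levels; only the level changes; the reaction energies stay electronic and in the gas phase; right-hand side less left-hand side, taken between the separate, relaxed molecules of the two sides: that is either member's reaction energy; two reaction energies within 1.0 kcal/mol of each other are too close to call; otherwise the more negative one is named as the lower.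

The trifluoromethyl member's reaction energy at B3LYP/def2-SVP amounts to -62.6 kcal/mol, the 4-bromophenyl member's to -55.1 kcal/mol; the two differ by 7.5 kcal/mol, with the trifluoromethyl member the lower.

Taken at B3LYP-D3(BJ)/def2-SVP, the reaction energy is -68.6 kcal/mol in the trifluoromethyl member's case and -62.3 kcal/mol in the 4-bromophenyl member's: a difference of 6.3 kcal/mol, and the trifluoromethyl member lies lower.

On paper, the 4-bromophenyl member's reaction forwards and the trifluoromethyl member's backwards add up to an exchange, whose energy is the 4-bromophenyl member's reaction energy less the trifluoromethyl member's.

From B3LYP/def2-SVP to B3LYP-D3(BJ)/def2-SVP, -6.0 kcal/mol is the shift of the trifluoromethyl member's reaction energy and -7.2 kcal/mol that of the 4-bromophenyl member's; that takes the difference from +7.5 kcal/mol to +6.3 kcal/mol: a change of 1.2 kcal/mol.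

Within the class (333 counted pairs from 229 reactions), one reaction energy shifts by 6.0 kcal/mol and a pair's difference by 0.3 kcal/mol (median sizes); in eight pairs out of ten the difference changes by 0.9 kcal/mol at most; a lower member is named at B3LYP/def2-SVP in 228 pairs; at B3LYP-D3(BJ)/def2-SVP that member stays lower in 212, gives way in none, and the call is too close in 16; this pair was itself counted.

For a pair of the class that was not counted, estimate the difference at B3LYP-D3(BJ)/def2-SVP by the one at B3LYP/def2-SVP; eight times out of ten the two lie within 0.9 kcal/mol; the lower member stays the lower in 212 of 228 pairs that can be ranked; the 0.3 kcal/mol of a difference compares with 6.0 kcal/mol for a reaction energy on its own: at least double; the accuracy of either level is not what these counts test.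

Held against that rule, this pair's difference changes by 1.2 kcal/mol, outside the rule's 0.9 kcal/mol; the trifluoromethyl member stays the lower member, at B3LYP/def2-SVP and at B3LYP-D3(BJ)/def2-SVP.

How often such an estimate holds was counted on some computed cases of the class; for further cases it may hold less often.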